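The ring of atoms in which the bonds change can be traced in the reaction `N#Cc1cccc([C:2]#[N+:6][O-:8])c1.C[C:3]#[C:5]CO>>C[c:3]1[o:8][n:6][c:2](-c2cccc(C#N)c2)[c:5]1CO`. As drawn, from left to right, this step is a 1,3-dipolar cycloaddition of a nitrile oxide to an alkyne. In the first reactant, C2 carries a benzene ring with a cyano group at the meta position and is joined by a triple bond to N6, which bears a formal positive charge and is attached to O8, which bears a formal negative charge. In the second reactant, C3 and C5 are joined by a triple bond; C3 carries a methyl group and C5 a hydroxymethyl group. Two bonds form, C2-C5 and O8-C3, and the product contains a five-membered ring running through C3, O8, N6, C2 and C5, with both formal charges gone. At the saddle point, these same reacting atoms form a ring of five atoms.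

The saddle point and the minima on both sides were optimised at B3LYP-D3(BJ)/def2-SVP, and each other level is a single point on those structures. How high is the barrier at each level, and how large is the reaction energy? How far does each barrier lie from the one at the level of the optimisation?

For the energies, unless something else is named, an energy here is an electronic energy at B3LYP-D3(BJ)/def2-SVP in the gas phase and a barrier is counted from the separated molecules. The optimised structures carry a barrier of 8.1 kcal/mol at B3LYP-D3(BJ)/def2-SVP in the gas phase, in electronic energy, above the separated molecules. The first single point gives a barrier of 14.3 kcal/mol at B3LYP/6-31G(d)//B3LYP-D3(BJ)/def2-SVP in the gas phase, in electronic energy, above the separated molecules. The second brings a barrier of 15.7 kcal/mol at B3LYP/def2-SVP//B3LYP-D3(BJ)/def2-SVP in the gas phase, in electronic energy, above the separated molecules. The third yields a barrier of 13.8 kcal/mol at ωB97M-V/def2-TZVP//B3LYP-D3(BJ)/def2-SVP in the gas phase, in electronic energy, above the separated molecules.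

Now the two ends of the step. The optimised minima are separated by a reaction energy of -84.3 kcal/mol at B3LYP-D3(BJ)/def2-SVP in the gas phase, in electronic energy, between the separate, relaxed molecules of the two sides. The first single point assigns the step a reaction energy of -79.2 kcal/mol at B3LYP/6-31G(d)//B3LYP-D3(BJ)/def2-SVP in the gas phase, in electronic energy, between the separate, relaxed molecules of the two sides. The second assigns it a reaction energy of -76.1 kcal/mol at B3LYP/def2-SVP//B3LYP-D3(BJ)/def2-SVP in the gas phase, in electronic energy, between the separate, relaxed molecules of the two sides. The third assigns it a reaction energy of -87.4 kcal/mol at ωB97M-V/def2-TZVP//B3LYP-D3(BJ)/def2-SVP in the gas phase, in electronic energy, between the separate, relaxed molecules of the two sides.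

The barriers can also be read as shifts from the level of the optimisation. With B3LYP-D3(BJ)/def2-SVP as the reference, B3LYP/6-31G(d)//B3LYP-D3(BJ)/def2-SVP gives a barrier, counted from the separated molecules, that is 6.2 kcal/mol higher, in electronic energy in the gas phase. Likewise, with B3LYP-D3(BJ)/def2-SVP as the reference, ωB97M-V/def2-TZVP//B3LYP-D3(BJ)/def2-SVP gives a barrier, counted from the separated molecules, that is 5.7 kcal/mol higher, in electronic energy in the gas phase. What does the dispersion term contribute at this saddle point? At B3LYP-D3(BJ)/def2-SVP, in electronic energy, the D3(BJ) dispersion term lowers the barrier, counted from the separated molecules, by 7.6 kcal/mol.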